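Look at what the reacting atoms carry in `C[c:8]1[n:9][n:10][cH:2][n:7][n:3]1.FC(F)(F)[CH:6]=[CH2:5]>>C[C@@:8]12[N:9]=[N:10][C@@H:2]([N:7]=[N:3]1)[CH2:5][C@@H:6]2C(F)(F)F`. The step drawn here, read from left to right, is a Diels-Alder reaction of an azine with an alkene. The azine is `C[c:8]1[n:9][n:10][cH:2][n:7][n:3]1`, a tetrazine: a six-membered ring of two carbons and four nitrogens. Its two ring carbons stand opposite each other. C8 carries a methyl group and C2 carries a hydrogen. Each has two ring nitrogens as neighbours, N3 and N9 on C8, N7 and N10 on C2, and the nitrogens are bonded in pairs, N3 to N7 and N9 to N10. The alkene is `FC(F)(F)[CH:6]=[CH2:5]`. Its C6 carries a hydrogen and a trifluoromethyl group, and C5 is a methylene end with two hydrogens.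

The two ends of the alkene bond to the two ring carbons. C8-C6 forms, joining the carbon with the methyl group to the carbon with the trifluoromethyl group. C2-C5 forms, joining the ring carbon with the hydrogen to the methylene end. The alkene bond C6-C5 drops to a single bond. Around C8, C8-N3 drops to a single bond and C8-N9 drops to a single bond. Around C2, N7-C2 drops to a single bond and N10-C2 drops to a single bond. N3-N7 rises to a double bond and N9-N10 rises to a double bond.

The product is `C[C@@:8]12[N:9]=[N:10][C@@H:2]([N:7]=[N:3]1)[CH2:5][C@@H:6]2C(F)(F)F`, a bicyclic molecule with C8 and C2 as its bridgeheads, linked by three bridges of two atoms each: two of nitrogen and one of carbon. C8 now bears the methyl group, and C2 keeps its hydrogen; C6 bears its hydrogen and the trifluoromethyl group, and C5 is a ring methylene.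

The geometries come from B3LYP-D3(BJ)/def2-SVP; the barriers, electronic energies in the gas phase, count from the separated molecules. This step's barrier is 12.3 kcal/mol at B3LYP-D3(BJ)/def2-SVP and 17.3 kcal/mol at B3LYP-D3(BJ)/def2-TZVP: it moves by +5.0 kcal/mol. The class's own record, 221 steps computed alike: a median move of +4.3 kcal/mol, eight of ten from +3.6 kcal/mol to +5.5 kcal/mol: this step lies inside that span. In eight of ten or more of these steps the class's median, added to the barrier at B3LYP-D3(BJ)/def2-SVP, gave the barrier at B3LYP-D3(BJ)/def2-TZVP to within 1.2 kcal/mol: on a next step of the class computed alike allow for that much. This step's own sum, 16.6 kcal/mol, misses its barrier at B3LYP-D3(BJ)/def2-TZVP by 0.7 kcal/mol: within the allowance.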